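Here is today's case, class: `CS/[CH:5]=[CH:8]/[CH:9]=[CH2:6].C/[CH:4]=[CH:1]/C=O>>CS[C@H:5]1[CH:8]=[CH:9][CH2:6][C@@H:1](C=O)[C@@H:4]1C`. The forecaster's first thought on seeing it was that the methylthio group on C5 should donate electron density into the diene. The forecaster reasoned that the aldehyde on C1 would pull density out of the dienophile. The forecaster judged that the pairing should be electronically well matched. The forecaster reasoned that its estimate of the barrier should rest on that match.

Now read the drawing with me. C6-C1 and C5-C4 form, C9-C8 rises to a double bond, and C6-C9, C8-C5 and C1-C4 each drop to a single bond. The product has a six-membered ring. Where would you look next? At the two new bonds, and at how they might differ.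

C5 carries the methylthio group and C4 carries a methyl group. The forecaster expected those two substituted carbons to push each other apart along C5-C4. It reasoned that the sulfur substituent would also localize less of the diene's reactivity at C5 than at the remote end, C6. C6 has no substituent, and C1 stands next to the carbonyl. The forecaster mistakenly pictured the empty orbital of the dienophile as concentrated at C1 (it is in fact larger at the β carbon, C4), and so reasoned that C6-C1 should be the shorter of the two bonds. It expected a clearly asynchronous geometry, with C5-C4 the stretched bond. And how far along the path should the saddle point lie? The forecaster concluded that the transition state would be early, because both bonds should still be long and the ring only partly closed.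

Now to the calculation, and keep your eye on each estimate as its number arrives. As drawn, from left to right, this step is a Diels-Alder reaction. Partner A is `[CH2:6]=[CH:9]/[CH:8]=[CH:5]/SC`, which bears C5, C6, C8 and C9, and partner B is `C/[CH:4]=[CH:1]/C=O`, which bears C1 and C4. How many stages do you get? The path has a single stage. The saddle point on that path carries a single imaginary frequency of 484i cm-1.

What do the two new bonds look like there? The optimised structure has C6-C1 at 2.28 Å at the transition state. The forecast of 2.15 Å for C6-C1 proved 0.13 Å too short, which counts as a hit. The other new bond comes in with C5-C4 at 2.16 Å. The forecast of 2.40 Å for C5-C4 proved 0.24 Å too long. The guess that C6-C1 would be the shorter bond and C5-C4 the stretched one did not hold. For scale, look at C6-C1 at 1.54 Å at the product end of the path and C5-C4 at 1.56 Å.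

How far have the bonds come at the saddle point? First a convention: charges are IAO charges and bond orders are Wiberg bond orders in the IAO basis. The new bonds show a bond order of 0.32 for C6-C1 at the transition state and a bond order of 0.42 for C5-C4. The four-carbon chain of the diene shows a bond order of 1.42 for C9-C8, a bond order of 1.48 for C6-C9 and a bond order of 1.39 for C8-C5. C6-C1 has made 33% of its change in bond order, and C5-C4 has made 43% of its change in bond order. The two forming bonds have made 38% of their change in bond order on average. The blind forecast that the transition state would be early holds: this is an early transition state.

Now the frontier orbitals. Energies are given in electronic energy at B3LYP-D3(BJ)/def2-SVP in the gas phase and a barrier is counted from the separated molecules, unless something else is named. You have the HOMO of partner A at -5.6 eV and the LUMO of partner B at -1.8 eV, which brings a gap of 3.8 eV from the HOMO of partner A to the LUMO of partner B. The gap from the HOMO of partner B to the LUMO of partner A, 6.0 eV, is larger than the gap from the HOMO of partner A to the LUMO of partner B, 3.8 eV. What about charge at the saddle point? Partner A has given up 0.09 e of charge at the transition state, and partner B has taken up 0.09 e of charge at the transition state.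

That leaves the energies of the step itself. The full reaction comes with a -40.6 kcal/mol reaction energy at B3LYP-D3(BJ)/def2-SVP in the gas phase, in electronic energy, between the separate, relaxed molecules of the two sides. And what does it cost you to reach the saddle point? The 22.0 kcal/mol of electronic energy to distort partner A, the 13.5 kcal/mol of electronic energy to distort partner B and the electronic interaction energy of -23.9 kcal/mol between them add up to the barrier of 11.6 kcal/mol in electronic energy above the separated molecules at B3LYP-D3(BJ)/def2-SVP in the gas phase. The blind forecast of 15.0 kcal/mol for the barrier in electronic energy above the separated molecules at B3LYP-D3(BJ)/def2-SVP in the gas phase proved 3.4 kcal/mol too high. B3LYP-D3(BJ)/def2-SVP puts this step's barrier too low: on the same geometries ωB97M-V/def2-TZVP gives 18.6 kcal/mol.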